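`CCC[C:1]1=[CH:2][CH2:8][S:3](=O)(=O)[CH2:9][CH:4]=[C:6]1C`

You begin with the ring and what hangs on it: what flanks the sulfur S3? Two oxygens sit on S3, and its two ring neighbours are the methylene carbons C8 and C9, as you see in the reaction as drawn: `CCC[C:1]1=[CH:2][CH2:8][S:3](=O)(=O)[CH2:9][CH:4]=[C:6]1C>>CCC/[C:1]([CH:2]=[CH2:8])=[C:6](\C)[CH:4]=[CH2:9].O=[S:3]=O`. As drawn, from left to right, this step is a cheletropic loss of sulfur dioxide from a 2,7-dihydrothiepine 1,1-dioxide to a hexa-1,3,5-triene whose middle double bond is cis along the chain. In the triene that forms, the chain runs cis through the middle double bond, so the two other groups on that bond, one of them a methyl group, stand cis to each other; whether the bond is labelled E or Z depends only on the priority ranks of its groups. In this ring of seven atoms, C2 and C4 each bear one hydrogen, C1 carries the propyl group and C6 the methyl group. Which bonds break? Two of them, C8-S3 and C9-S3, and S3 leaves with both its oxygens as sulfur dioxide. What becomes of the six carbons? C8-C2 rises to a double bond and C4-C9 rises to a double bond. C2-C1 drops to a single bond and C6-C4 drops to a single bond. C1-C6, the single bond between the carbons bearing the propyl and methyl groups, rises to a double bond. C8 and C9 are now methylene ends of an open chain. Both barriers are electronic energies in the gas phase, counted from the reactant at its lowest located minimum, on geometries from B3LYP-D3(BJ)/def2-SVP. This step's barrier reads 24.1 kcal/mol at B3LYP-D3(BJ)/def2-SVP and 28.6 kcal/mol at B3LYP-D3(BJ)/def2-TZVP, a move by +4.5 kcal/mol. Over 109 steps of the class, computed alike, that change has a median of +4.9 kcal/mol; its middle eight tenths run from +4.3 kcal/mol to +5.3 kcal/mol: this step lies inside that span. The barrier at B3LYP-D3(BJ)/def2-TZVP of a next step computed alike is estimated by its barrier at B3LYP-D3(BJ)/def2-SVP with the class's median added, give or take 0.6 kcal/mol: it held in eight of ten or more of these steps. This step's own two misses: 4.5 kcal/mol with nothing added, 0.4 kcal/mol with the median added (29.0 kcal/mol against 28.6 kcal/mol); the second is within the allowance. This step belongs to the 109 steps counted. This step's barrier is better taken from ωB97M-V/def2-TZVP, which on the same geometries gives 40.8 kcal/mol.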